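`C[C:6](C)=[CH2:3].N#Cc1cccc([C:8](=[O:5])[O:4][OH:9])c1>>C[C:6]1(C)[CH2:3][O:9]1.N#Cc1cccc([C:8]([OH:5])=[O:4])c1`

`C[C:6](C(F)(F)F)=[CH2:3].N#Cc1cccc([C:8](=[O:5])[O:4][OH:9])c1>>C[C@:6]1(C(F)(F)F)[CH2:3][O:9]1.N#Cc1cccc([C:8]([OH:5])=[O:4])c1`

The two reactions drawn here belong to one class: read from left to right, each is an epoxidation of an alkene by a peracid (the Prilezhaev reaction).

One group separates these two reactions: where the methyl member has a methyl group on C6, the trifluoromethyl member has a trifluoromethyl group. The alkene of the methyl member is isobutene, with two methyl groups on C6; in the trifluoromethyl member, C6 carries one methyl group and the trifluoromethyl group. In both, C6 is double-bonded to C3, a methylene end. The oxidant in both is a peracid on a benzene ring that also carries a cyano group: C8 is double-bonded to O5 and single-bonded to O4, O4 is bonded to O9, and O9 bears H9.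

Reading across the arrow, O9 leaves the peracid and bridges the alkene: C3-O9 and C6-O9 form, and O9-O4 breaks. H9 passes to the other end of the peracid: O9-H9 breaks and H9-O5 forms. C3-C6 drops to a single bond, C8-O5 drops to a single bond, and O4-C8 rises to a double bond. The changed group sits directly on C6, one of the two alkene carbons that take up oxygen. The cyano group stays on the ring, untouched.

Each reaction gives an epoxide and cyanobenzoic acid. The epoxide is a three-membered ring of two carbons and one oxygen. In the acid, O5 carries the former H9 and O4 is the carbonyl oxygen. The trifluoromethyl member's epoxide is drawn as a single mirror form, with C6 as its stereocentre.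

The two barriers have one kind of zero: the separated molecules; no structure is optimised anew for either level: the geometries are those of B3LYP-D3(BJ)/def2-SVP; the barriers are told in electronic energy, in the gas phase; no lower barrier is named where the two lie within 1.0 kcal/mol. The methyl member comes to a barrier of 8.1 kcal/mol at B3LYP-D3(BJ)/def2-SVP, the trifluoromethyl member to one of 13.3 kcal/mol; the methyl member's is the lower by 5.2 kcal/mol. The methyl member's barrier stands at 9.2 kcal/mol and the trifluoromethyl member's at 15.7 kcal/mol at B3LYP-D3(BJ)/def2-TZVP; the gap is 6.5 kcal/mol, and the lower barrier is the methyl member's. From B3LYP-D3(BJ)/def2-SVP to B3LYP-D3(BJ)/def2-TZVP the methyl member's barrier moves by +1.1 kcal/mol and the trifluoromethyl member's by +2.4 kcal/mol; taken as the trifluoromethyl member's barrier less the methyl member's, the gap is +5.2 kcal/mol at B3LYP-D3(BJ)/def2-SVP and +6.5 kcal/mol at B3LYP-D3(BJ)/def2-TZVP, a move of 1.3 kcal/mol. For the 551 pairs counted in this class, which 404 reactions make up, by size, the median move is 1.8 kcal/mol for a barrier and 0.5 kcal/mol for a gap, and eight gaps of ten move by 1.0 kcal/mol or less; 390 of the pairs have a gap that is called at B3LYP-D3(BJ)/def2-SVP: at B3LYP-D3(BJ)/def2-TZVP the order is kept in 355 of these, turned round in none and too close to call in 35; this pair is one of those counted. Where a further pair of the class comes in, the gap at B3LYP-D3(BJ)/def2-TZVP is estimated as the gap at B3LYP-D3(BJ)/def2-SVP, plus or minus 1.0 kcal/mol in eight cases of ten; a single barrier is another matter: its median move, 1.8 kcal/mol, is at least twice the gap's, 0.5 kcal/mol; how true either level is lies outside these numbers. This pair's own move of the gap, 1.3 kcal/mol, lies beyond the 1.0 kcal/mol of eight in ten; the methyl member has the lower barrier at B3LYP-D3(BJ)/def2-SVP and at B3LYP-D3(BJ)/def2-TZVP alike: the order holds.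

How often such an estimate holds was counted on some computed cases of the class; for further cases it may hold less often.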